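`CC(=O)O/[CH:1]=[CH:7]\[CH:3]=[CH2:9].O=C/[CH:5]=[CH:2]/Cl`

Six reacting atoms make up the ring at the saddle point: C1, C7, C3, C9, C5 and C2. Four of them come from the diene `CC(=O)O/[CH:1]=[CH:7]\[CH:3]=[CH2:9]`, which carries an acetoxy group on C1 and ends in a methylene group at C9. The other two come from the dienophile `O=C/[CH:5]=[CH:2]/Cl`, where C5 bears the aldehyde group and C2 bears the chlorine.

Reading the drawn structures forward: C9-C5 forms and C1-C2 forms, which closes the carbocycle of `CC(=O)O[C@H:1]1[CH:7]=[CH:3][CH2:9][C@H:5](C=O)[C@H:2]1Cl`. C9-C3 drops to a single bond, C7-C1 drops to a single bond, and C5-C2 drops to a single bond. C3-C7 rises to a double bond. In the product the acetoxy carbon C1 is joined to the chlorine-bearing C2, and the methylene carbon C9 is joined to the aldehyde-bearing C5. The diene is s-cis at the saddle point and the approach is endo.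

The saddle point and the minima on both sides were optimised at B3LYP-D3(BJ)/def2-SVP; every other level below is a single point on those geometries. Convention for these notes: energies are given in electronic energy at B3LYP-D3(BJ)/def2-SVP in the gas phase, unless something else is named, and a barrier is counted from the separated molecules.

How high is the climb at the geometry's own level? The calculation gives a barrier in electronic energy above the separated molecules at B3LYP-D3(BJ)/def2-SVP in the gas phase that comes to 14.9 kcal/mol. The product side comes with a reaction energy of -43.1 kcal/mol in electronic energy between the separate, relaxed molecules of the two sides at B3LYP-D3(BJ)/def2-SVP in the gas phase.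

What does the dispersion term contribute to that number? Here at B3LYP-D3(BJ)/def2-SVP, in electronic energy, the D3(BJ) dispersion term lowers the barrier, counted from the separated molecules, by 13.0 kcal/mol. Leaving the term out and keeping the basis set yields a barrier in electronic energy above the separated molecules at B3LYP/def2-SVP//B3LYP-D3(BJ)/def2-SVP in the gas phase that comes to 27.9 kcal/mol.

Next, the other double-zeta basis set. What does it do with the dispersion term left out? On the same geometries, the result is a barrier in electronic energy above the separated molecules at B3LYP/6-31G(d)//B3LYP-D3(BJ)/def2-SVP in the gas phase that comes to 28.4 kcal/mol. Against the geometry's own level, going from B3LYP-D3(BJ)/def2-SVP to B3LYP/6-31G(d)//B3LYP-D3(BJ)/def2-SVP, in electronic energy in the gas phase, raises the barrier, counted from the separated molecules, by 13.5 kcal/mol. With the dispersion term back in, I get a barrier in electronic energy above the separated molecules at B3LYP-D3(BJ)/6-31G(d)//B3LYP-D3(BJ)/def2-SVP in the gas phase that comes to 15.4 kcal/mol. For this one, going from B3LYP-D3(BJ)/def2-SVP to B3LYP-D3(BJ)/6-31G(d)//B3LYP-D3(BJ)/def2-SVP, in electronic energy in the gas phase, moves the barrier, counted from the separated molecules, by 0.5 kcal/mol, which counts as about the same.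

Then the triple-zeta basis set, same functional with dispersion: going from B3LYP-D3(BJ)/def2-SVP to B3LYP-D3(BJ)/def2-TZVP//B3LYP-D3(BJ)/def2-SVP, in electronic energy in the gas phase, raises the barrier, counted from the separated molecules, by 5.8 kcal/mol. The reaction energy to note beside it is a reaction energy of -34.5 kcal/mol in electronic energy between the separate, relaxed molecules of the two sides at B3LYP-D3(BJ)/def2-TZVP//B3LYP-D3(BJ)/def2-SVP in the gas phase.

What about the remaining level, also triple-zeta? There going from B3LYP-D3(BJ)/def2-SVP to ωB97M-V/def2-TZVP//B3LYP-D3(BJ)/def2-SVP, in electronic energy in the gas phase, raises the barrier, counted from the separated molecules, by 7.5 kcal/mol. On the same geometries, this level comes with a reaction energy of -45.1 kcal/mol in electronic energy between the separate, relaxed molecules of the two sides at ωB97M-V/def2-TZVP//B3LYP-D3(BJ)/def2-SVP in the gas phase.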